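Which bonds change between which atoms in the step below, and how far does its barrier depend on the kind of calculation behind it?

In the reactant of `COC(=O)[C:10]1=[C:8](c2cccnc2)[N:4](C)[C:9](=[O:6])[C:1]1=[O:5]>>COC(=O)[C:10](/[C:8](c1cccnc1)=[N:4]/C)=[C:1]=[O:5].[C-:9]#[O+:6]`, C10 carries the ester group, a methyl ester joined through its carbonyl carbon, and C8 carries a pyridine ring, joined through the ring carbon next but one to the pyridine nitrogen. N4 bears a methyl group, and C9 and C1 are carbonyl carbons, with O6 on C9 and O5 on C1. As drawn, from left to right, this step is a loss of carbon monoxide from a pyrrole-2,3-dione to an imidoylketene.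

The reactant is one neutral molecule built on a five-membered ring, which runs through C10, C8, N4, C9 and C1 and closes with the bond from C1 back to C10. Within this ring C10 and C8 share a double bond, N4 stands between C8 and C9, and the two carbonyl carbons C9 and C1 are bonded to each other.

Two bonds break: N4-C9 and C9-C1. These are the two ring bonds at C9, and C9 and O6 end up as carbon monoxide, drawn with a triple bond, a formal negative charge on C9 and a formal positive charge on O6. N4-C8 rises to a double bond, C1-C10 rises to a double bond, and C10-C8 drops to a single bond. The ring is gone from the organic product, which is open-chain: it has a new imine unit at C8 and N4 and a new ketene unit running from C10 through C1 to O5.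

Both barriers are electronic energies in the gas phase, counted from the reactant at its lowest located minimum, on geometries from B3LYP-D3(BJ)/def2-SVP. -5.1 kcal/mol: by so much this step's barrier moves from B3LYP-D3(BJ)/def2-SVP, 45.8 kcal/mol, to B3LYP-D3(BJ)/def2-TZVP, 40.7 kcal/mol. Over 125 steps of the class, computed alike, that change has a median of -5.1 kcal/mol; its middle eight tenths run from -5.6 kcal/mol to -4.6 kcal/mol: this step lies inside that span. In eight of ten or more of these steps the class's median, added to the barrier at B3LYP-D3(BJ)/def2-SVP, gave the barrier at B3LYP-D3(BJ)/def2-TZVP to within 0.5 kcal/mol: on a next step of the class computed alike allow for that much. On this step itself 45.8 kcal/mol with the median added gives 40.7 kcal/mol, 0.0 kcal/mol from the 40.7 kcal/mol at B3LYP-D3(BJ)/def2-TZVP: within that allowance; without the median added the miss is 5.1 kcal/mol; this step is itself among the 125 steps counted.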